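Question: how high is the barrier of the cycloaddition `C=C[C:2]#[N+:5][O-:6].CO/[CH:1]=[CH:3]/C=O>>C=C[C:2]1=[N:5][O:6][C@H:3](C=O)[C@H:1]1OC` at each of the levels applied to it, and how does each level differ from the one at which the geometries were found?

At the saddle point the reacting atoms C2, N5, O6, C3 and C1 form a ring of five atoms, with the aldehyde's carbonyl group s-cis to the reacting C1-C3 double bond. Three of these atoms come from `C=C[C:2]#[N+:5][O-:6]`, where C2 bears a vinyl group, N5 carries the formal positive charge and O6 the formal negative one. The other two come from `CO/[CH:1]=[CH:3]/C=O`, where C1 bears the methoxy group and C3 the aldehyde group. Two bonds form: C2-C1 forms between the two carbon ends, and O6-C3 forms between the oxygen end and the carbon next to the aldehyde. In the drawn structures C2-N5 goes from a triple bond to a double bond, and C1-C3 drops to a single bond. The product `C=CC1=NO[C@H](C=O)[C@H]1OC` is a ring with the methoxy group and the aldehyde group on neighbouring carbons.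

The saddle point and the minima on both sides were optimised at B3LYP-D3(BJ)/def2-SVP in the gas phase, and every other level is a single point on those geometries. What does each level give for the barrier, what for the reaction energy, and which way does each shift go? One convention comes before the energies: what follows is electronic energy at B3LYP-D3(BJ)/def2-SVP in the gas phase wherever nothing else is named, with each barrier counted from the separated molecules.

For the barriers, on the geometries optimised at B3LYP-D3(BJ)/def2-SVP, the saddle point's and those of the minima on both sides, the barrier in electronic energy above the separated molecules in the gas phase comes to 11.5 kcal/mol at B3LYP-D3(BJ)/def2-SVP, 19.4 kcal/mol at B3LYP/def2-SVP, 10.2 kcal/mol at B3LYP-D3(BJ)/6-31G(d), 15.4 kcal/mol at PBE0-D3(BJ)/def2-TZVP and 18.0 kcal/mol at ωB97X-D/6-311+G(d,p).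

The reaction energies are taken in the same order of levels. The geometry's own level yields a -30.5 kcal/mol reaction energy in electronic energy between the separate, relaxed molecules of the two sides at B3LYP-D3(BJ)/def2-SVP in the gas phase. The single point with the same basis set has a -22.9 kcal/mol reaction energy in electronic energy between the separate, relaxed molecules of the two sides at B3LYP/def2-SVP//B3LYP-D3(BJ)/def2-SVP in the gas phase. The next entry is a -34.4 kcal/mol reaction energy in electronic energy between the separate, relaxed molecules of the two sides at B3LYP-D3(BJ)/6-31G(d)//B3LYP-D3(BJ)/def2-SVP in the gas phase. Then comes a -33.6 kcal/mol reaction energy in electronic energy between the separate, relaxed molecules of the two sides at PBE0-D3(BJ)/def2-TZVP//B3LYP-D3(BJ)/def2-SVP in the gas phase. The remaining single point has a -34.7 kcal/mol reaction energy in electronic energy between the separate, relaxed molecules of the two sides at ωB97X-D/6-311+G(d,p)//B3LYP-D3(BJ)/def2-SVP in the gas phase.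

Now the shifts of the barrier against the geometry's own level, one level after another. Going from B3LYP-D3(BJ)/def2-SVP to B3LYP/def2-SVP//B3LYP-D3(BJ)/def2-SVP, in electronic energy in the gas phase, raises the barrier, counted from the separated molecules, by 7.9 kcal/mol. Going from B3LYP-D3(BJ)/def2-SVP to B3LYP-D3(BJ)/6-31G(d)//B3LYP-D3(BJ)/def2-SVP, in electronic energy in the gas phase, lowers the barrier, counted from the separated molecules, by 1.3 kcal/mol. Going from B3LYP-D3(BJ)/def2-SVP to PBE0-D3(BJ)/def2-TZVP//B3LYP-D3(BJ)/def2-SVP, in electronic energy in the gas phase, raises the barrier, counted from the separated molecules, by 3.9 kcal/mol. Going from B3LYP-D3(BJ)/def2-SVP to ωB97X-D/6-311+G(d,p)//B3LYP-D3(BJ)/def2-SVP, in electronic energy in the gas phase, raises the barrier, counted from the separated molecules, by 6.5 kcal/mol.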